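`C[N+:6]([B-:4](F)(F)[CH2:5][C:3](c1ccc(F)cc1)=[CH2:2])=[CH2:8]>>C[N:6]([B:4](F)F)[CH2:8][CH2:2][C:3](c1ccc(F)cc1)=[CH2:5]`

`C[N+:6]([B-:4](F)(F)[CH2:5][C:3](c1c(F)c(F)c(F)c(F)c1F)=[CH2:2])=[CH2:8]>>C[N:6]([B:4](F)F)[CH2:8][CH2:2][C:3](c1c(F)c(F)c(F)c(F)c1F)=[CH2:5]`

The two reactions drawn here belong to one class: read from left to right, each is a transfer of the allyl group from boron to the imine carbon within the adduct of an allylborane with an imine, over a ring of six, giving an aminoborane.

The single change between the two structures is the aryl group on C3: the 4-fluorophenyl member carries one fluorine on that ring, para to the ring carbon bonded to C3, and the pentafluorophenyl member carries fluorine on all five remaining ring carbons. Each reactant is an overall neutral adduct with formal charges on two neighbouring atoms. B4 is negative and bears two fluorines, the methylene carbon C5 and the nitrogen N6; N6 is positive and bears a methyl group and a double bond to the methylene carbon C8. From C5 the chain runs to C3, which is double-bonded to the terminal methylene carbon C2.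

In both members C2-C8 forms and C5-B4 breaks, and the six atoms C2, C3, C5, B4, N6 and C8 make up the ring of the transfer. In the same step C3-C5 rises to a double bond, while C2-C3 and N6-C8 each drop to a single bond. The aryl group stands on neither end of C2-C8 or C5-B4: C3 is bonded directly to C2 and to C5, so it sits next to one end of each bond.

Each product is an open-chain aminoborane with no formal charges. N6 bears the methyl group, C8 and B4, and B4 has three bonds, to N6 and its two fluorines. C8 is joined through C2 to C3, which carries the aryl group and the terminal methylene carbon C5.

Which barrier is the lower is said only for gaps over 1.0 kcal/mol; both kinds of energy are computed on one set of geometries, optimised at B3LYP-D3(BJ)/def2-SVP, with the harmonic frequencies from there; every barrier below is computed at B3LYP-D3(BJ)/def2-SVP in the gas phase; for either member a barrier is the height above the reactant at its lowest located minimum; a free energy here means 298.15 K and an ideal gas at 1 atm for every molecule. The barriers in electronic energy are 3.2 kcal/mol for the 4-fluorophenyl member and 7.1 kcal/mol for the pentafluorophenyl member; between the two lies a gap of 3.9 kcal/mol, the 4-fluorophenyl member being the lower. In free energy the barrier is 4.8 kcal/mol for the 4-fluorophenyl member and 8.6 kcal/mol for the pentafluorophenyl member: the 4-fluorophenyl member has the lower barrier, by 3.8 kcal/mol. Going from electronic energy to free energy, the barrier of the 4-fluorophenyl member moves by +1.6 kcal/mol, that of the pentafluorophenyl member by +1.5 kcal/mol; the pentafluorophenyl member's barrier less the 4-fluorophenyl member's makes a gap of +3.9 kcal/mol before the change and of +3.8 kcal/mol after, a move of 0.1 kcal/mol. With 101 pairs of 97 reactions of this class counted, by size, the median move is 1.6 kcal/mol for a barrier and 0.3 kcal/mol for a gap, and eight gaps of ten move by 0.7 kcal/mol or less; counted over the 71 pairs whose gap is called in electronic energy: the same order in free energy in 64, the other order in none, too close to call in 7; this pair is among those counted. Turning to a further pair of the class, the gap in electronic energy carries over to free energy as it is, within 0.7 kcal/mol in eight cases of ten; a single barrier is another matter: its median move, 1.6 kcal/mol, is at least twice the gap's, 0.3 kcal/mol; these numbers are on the change of the kind of energy alone, not on how true the harmonic treatment is. Worked on this pair: a move of 0.1 kcal/mol, within the allowance of 0.7 kcal/mol; the pair's order holds: the 4-fluorophenyl member has the lower barrier in electronic energy and in free energy.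

How often such an estimate holds was counted on some computed cases of the class; for further cases it may hold less often.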